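`C/[N:1]=[N+:9](\C)[N-:8]C(=O)C(F)(F)F.C[C:4](CC#N)=[CH2:3]>>C[N:1]1[N:9](C)[N:8](C(=O)C(F)(F)F)[CH2:3][C@:4]1(C)CC#N`

`CC(=O)[N-:8]/[N+:9](C)=[N:1]/C.C[C:4](CC#N)=[CH2:3]>>CC(=O)[N:8]1[N:9](C)[N:1](C)[C@:4](C)(CC#N)[CH2:3]1`

As drawn, from left to right, either reaction is a 1,3-dipolar cycloaddition of an azimine to an alkene.

What stays the same in both reactions is the alkene and the chain of three nitrogens in the azimine. The alkene has a terminal methylene carbon, C3, double-bonded to C4, and C4 carries a methyl group and a cyanomethyl group. The nitrogen chain runs N1, N9, N8. N1 bears a methyl group and is double-bonded to N9; N9 bears a methyl group and the formal positive charge; N8 is singly bonded to N9 and holds the formal negative charge. In the trifluoroacetyl member and in the acetyl member alike, N1-C4 forms and N8-C3 forms. N1-N9 drops to a single bond, and C4-C3 drops to a single bond. No bond is drawn as breaking outright, and the product carries no formal charge on N9 or N8. The one group that is changed sits on N8, a terminal nitrogen of the chain: the trifluoroacetyl member has a trifluoroacetyl group there, and the acetyl member an acetyl group. The carbonyl carbon of this group is bonded directly to N8, an atom of the new N8-C3 bond. The carbon beyond the carbonyl carries three fluorines in the trifluoroacetyl member and three hydrogens in the acetyl member. Each product is a saturated five-membered ring of N1, N9, N8, C3 and C4, with the changed group on N8, methyl groups on N1 and N9, and the methyl and cyanomethyl groups on C4.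

Which barrier is the lower is said only for gaps over 1.0 kcal/mol; the zero of both barriers is the separated molecules; each structure is the one optimised at B3LYP-D3(BJ)/def2-SVP, whatever the level of its energy; the barriers are given in electronic energy, in the gas phase.

At M06-2X/def2-TZVP the calculation gives 12.2 kcal/mol for the trifluoroacetyl member and 10.5 kcal/mol for the acetyl member: the two lie 1.7 kcal/mol apart, and the acetyl member has the lower barrier.

The trifluoroacetyl member's barrier stands at 11.0 kcal/mol and the acetyl member's at 9.5 kcal/mol at ωB97M-V/def2-TZVP: the acetyl member has the lower barrier, by 1.5 kcal/mol.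

Between M06-2X/def2-TZVP and ωB97M-V/def2-TZVP the two barriers move by -1.2 kcal/mol (the trifluoroacetyl member) and -1.0 kcal/mol (the acetyl member); with its sign, as the acetyl member's barrier less the trifluoroacetyl member's, the gap reads -1.7 kcal/mol and then -1.5 kcal/mol: a move of 0.2 kcal/mol.

With 210 pairs of 168 reactions of this class counted, a barrier's move has a median size of 0.5 kcal/mol, a gap's move one of 0.2 kcal/mol, and eight of ten gaps move by no more than 0.5 kcal/mol; of the 139 pairs with a called gap at M06-2X/def2-TZVP the order is the same at ωB97M-V/def2-TZVP for 128, the other way round for none and too close to call for 11; this pair is one of those counted.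

As for a further pair of this class, carry the gap over from M06-2X/def2-TZVP to ωB97M-V/def2-TZVP unchanged and allow 0.5 kcal/mol, which covers eight cases of ten; the barriers themselves move at least twice as far: 0.5 kcal/mol in the median against 0.2 kcal/mol; these numbers are on the change of level alone, not on how true either level is.

With 0.2 kcal/mol, the move of this pair's gap lies within the allowance of 0.5 kcal/mol; the order of the two holds, with the acetyl member the lower at M06-2X/def2-TZVP as at ωB97M-V/def2-TZVP.

How often such an estimate holds was counted on some computed cases of the class; for further cases it may hold less often.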